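Two bonds have to be made and two broken, each named by its atom labels in the drawing: `C[CH2:8]O[CH:7](C)[O:9]O>>C[CH:8]1O[CH:7]1C.O[OH:9]`. The steps classed with this one are steps that start from one molecule, taken from two public data sets and computed anew; they share one pattern of bonds with it: a carbon-carbon bond forms, a hydrogen-oxygen bond forms, a carbon-hydrogen bond breaks and a carbon-oxygen bond breaks. The class takes in which changing bonds share an atom and leaves out all else in a structure; in size the members go up to 10 non-hydrogen atoms.

The reactant `C[CH2:8]O[CH:7](C)[O:9]O` is a single open-chain molecule, a hydroperoxide with an ether oxygen linking C7 and C8. C8 is the methylene carbon of an ethyl group: it bears a methyl group, the ether oxygen and two hydrogens, one of which is H8. C7 bears a methyl group, one hydrogen, the ether oxygen and O9. O9 is the inner oxygen of the hydroperoxide group, bonded to C7 on one side and to a hydroxyl oxygen on the other. On the hydrogen side of the change, C8-H8 breaks and O9-H8 forms. On the carbon side, C7-O9 breaks and C7-C8 forms, between two carbons that the ether oxygen already joins. At the saddle point, C7, C8, H8 and O9 form a ring of four atoms. The product `C[CH:8]1O[CH:7]1C` is an epoxide: its new feature is a three-membered ring of C7, C8 and the oxygen, and each of the two ring carbons now bears one methyl group and one hydrogen. The other product is hydrogen peroxide, `O[OH:9]`, with the former H8 now on O9.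

The geometries come from B3LYP-D3(BJ)/def2-SVP; the barriers, electronic energies in the gas phase, count from the minimum at the reactant end of the path. From M06-2X/def2-TZVP to ωB97M-V/def2-TZVP this step's barrier goes from 93.5 kcal/mol to 90.8 kcal/mol: by -2.7 kcal/mol. Eight of ten of the 37 steps of its class computed alike show a move between -3.6 kcal/mol and -1.1 kcal/mol, with a median of -2.6 kcal/mol: this step lies inside that span. Take the barrier at M06-2X/def2-TZVP of a next step computed alike and add the median of its class; the barrier at ωB97M-V/def2-TZVP should lie within 1.5 kcal/mol of that: eight of ten or more of the counted steps lay inside. Taken as it is, this step's barrier at M06-2X/def2-TZVP misses the one at ωB97M-V/def2-TZVP by 2.7 kcal/mol; with the median added it reads 90.9 kcal/mol and misses by 0.1 kcal/mol: within the allowance. This step belongs to the 37 steps counted.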